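`CC[C:8](=[O:4])/[C:3](c1ccoc1)=[C:9](/C)[O:7][C:5](C)=O>>CC/[C:8]([O:4][C:5](C)=O)=[C:3](\c1ccoc1)[C:9](C)=[O:7]`

`CC[C:8](=[O:4])/[C:3](c1ncco1)=[C:9](/C)[O:7][C:5](C)=O>>CC/[C:8]([O:4][C:5](C)=O)=[C:3](\c1ncco1)[C:9](C)=[O:7]`

Each of the two reactions drawn here, read from left to right, is a 1,5-shift of an acyl group between the two oxygens of an enol ester of a 1,3-dicarbonyl compound.

Same in both: the whole reacting frame. Each reactant is an enol acetate built on a three-carbon chain. C8 is a ketone carbon that carries an ethyl group and is double-bonded to O4. C3 is the middle carbon, with a single bond to C8 and a double bond to C9. C9 carries a methyl group and O7, and O7 carries an acetyl group through its carbonyl carbon C5.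

In both reactions O4-C5 forms and O7-C5 breaks, which hands the acetyl group from one oxygen to the other. In the same step C8-C3 rises to a double bond and C9-O7 rises to a double bond, while O4-C8 drops to a single bond and C3-C9 drops to a single bond.

The one change is the ring on C3. The 3-furyl member has a five-membered ring with one oxygen, attached through a carbon that is not bonded to that oxygen. The oxazol-2-yl member has a five-membered ring with one nitrogen and one oxygen, attached through the carbon between those two atoms. C3 belongs to neither O4-C5 nor O7-C5. It stands two bonds from O4 and two from O7, and it is bonded to C8 and C9, the carbons that carry those oxygens.

Each product is an enol acetate with the acetyl group on O4. C9 is now a methyl ketone carbon with O7 as its carbonyl oxygen, and the ring stays on C3.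

No lower barrier is named where the two lie within 1.0 kcal/mol; the two barriers have the same kind of zero: the reactant at its lowest located minimum; the numbers compared are electronic energies at B3LYP-D3(BJ)/def2-SVP; the energies in both media rest on the geometries optimised in the gas phase.

In the gas phase the calculation gives 12.2 kcal/mol for the 3-furyl member and 10.8 kcal/mol for the oxazol-2-yl member; the gap is 1.4 kcal/mol, and the lower barrier is the oxazol-2-yl member's.

The 3-furyl member's barrier stands at 12.3 kcal/mol and the oxazol-2-yl member's at 11.1 kcal/mol in a conductor-like polarizable continuum model of acetonitrile: the two lie 1.2 kcal/mol apart, and the oxazol-2-yl member has the lower barrier.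

From the gas phase to the conductor-like model of acetonitrile the 3-furyl member's barrier moves by +0.1 kcal/mol and the oxazol-2-yl member's by +0.3 kcal/mol; the gap between the two, counted as the oxazol-2-yl member's barrier less the 3-furyl member's, changes from -1.4 kcal/mol to -1.2 kcal/mol, by 0.2 kcal/mol.

Across 311 counted pairs of 235 reactions in this class, by size, the median move is 0.5 kcal/mol for a barrier and 0.3 kcal/mol for a gap, and eight gaps of ten move by 0.8 kcal/mol or less; 175 of the pairs have a gap that is called in the gas phase: in the conductor-like model of acetonitrile the order is kept in 149 of these, turned round in none and too close to call in 26; the count takes in this pair too.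

As for a further pair of this class, carry the gap over from the gas phase to the conductor-like model of acetonitrile unchanged and allow 0.8 kcal/mol, which covers eight cases of ten; the barriers themselves move somewhat further: 0.5 kcal/mol in the median against 0.3 kcal/mol, less than twice as far; what is counted is what the change of medium does to a pair's gap, not the error of the continuum model.

For this pair the gap's move is 0.2 kcal/mol: within the 0.8 kcal/mol that covers eight cases of ten; the oxazol-2-yl member has the lower barrier in the gas phase and in the conductor-like model of acetonitrile alike: the order holds.

How often such an estimate holds was counted on some computed cases of the class; for further cases it may hold less often.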